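At what point of its path does the saddle point of the step `C[N-:5][N+:8]#[C:7]C(F)(F)F.FC(F)(F)[N:4]=[CH2:3]>>C[N:5]1[N:8]=[C:7](C(F)(F)F)[N:4](C(F)(F)F)[CH2:3]1` lie, and where does that point stand among the steps of its class?

The bonds to be made are C7-N4 and N5-C3, and as drawn the step breaks no bond outright. C7-N8 goes from a triple to a double bond, and N4-C3 drops to a single bond. N5 and N8 stay joined by a bond drawn single on both sides of the arrow.

The step drawn here, read from left to right, is a 1,3-dipolar cycloaddition of a nitrile imine to an imine.

The nitrile imine `C[N-:5][N+:8]#[C:7]C(F)(F)F` supplies a chain of three reacting atoms, N5, N8 and C7, in that sequence. N5 is the terminal nitrogen: it bears a methyl group and the formal negative charge. N8 is the central atom: it bears the formal positive charge and carries no substituent. C7 is the carbon end of the chain, and it bears a trifluoromethyl group.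

The imine `[CH2:3]=[N:4]C(F)(F)F` supplies two reacting atoms. C3 is a methylene end with two hydrogens and no other group, while N4 bears a trifluoromethyl group directly. Each reactant therefore has one trifluoromethyl group on a reacting atom, and the methyl group of the nitrile imine stands on the atom opposite C3.

The pairing of the ends is fixed by the labels: the carbon end C7 of the chain meets the nitrogen N4 of the imine, and the nitrogen end N5 meets the methylene carbon C3. N8 gains no new partner.

The product `C[N:5]1[CH2:3][N:4](C(F)(F)F)[C:7](C(F)(F)F)=[N:8]1` is neutral at every atom and has a ring of five atoms, running N5, N8, C7, N4, C3 and back to N5. In that ring C7 keeps its trifluoromethyl group and is double-bonded to N8, N4 keeps its trifluoromethyl group and stands between C7 and C3, and the methylene carbon C3 stands between the two nitrogens N4 and N5, which keeps its methyl group.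

At the saddle point the reacting atoms form a ring of five atoms.

Counted from the complex of the two partners, the energies are electronic, at B3LYP-D3(BJ)/def2-SVP in the gas phase; how far a bond has come is measured by the share made of its change in Wiberg bond order from end to end of the path. The step has a barrier of 5.3 kcal/mol and a reaction energy of -56.9 kcal/mol. The saddle point in numbers: C7-N4 2.24 Å (bond order 0.22) and N5-C3 2.32 Å (bond order 0.23). On the mean the two forming bonds have come 21% of their way at the saddle point; the 39 steps of its class computed alike show a median of 21%, eight of ten between 19% and 24%: this step lies inside that span. Up to a reaction energy of -52.4 kcal/mol, their median, these steps make up the more downhill half, with saddle points at a median of 20%; the other half at 22%: 2 points apart, the more downhill half the less far along, but step by step the tie is weak (a correlation of +0.39 between reaction energy and progress; under +0.50): in this class the two halves do not part clearly; this step is of the more downhill half. Three classes computed alike, in the order of their median reaction energies, each with that median and with the median of how far the bonds have come at its saddle points: this step's own class, 39 steps: -52.4 kcal/mol, 21%; 202 steps of the kind a 1,3-dipolar cycloaddition of an azimine to an alkene: -29.3 kcal/mol, 39%; 183 steps of the kind a 1,5-shift of an acyl group between the two oxygens of an enol ester of a 1,3-dicarbonyl compound: +0.3 kcal/mol, 50%. In this step's class the bonds have come within 3 points of the class's median in eight of ten or more of the steps: so much to allow for on a next step of the class.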